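Two bonds have to be made in `CN(C)C(=O)[CH:3]=[N+:7]=[N-:4].C1CC1[C:1]#[CH:2]>>CN(C)C(=O)[C@H:3]1[N:7]=[N:4][C:1](C2CC2)=[CH:2]1`: C3-C2 and N4-C1. No bond between the reacting atoms has to vanish outright. The double bond C3-N7 drops to a single bond, and the triple bond C2-C1 becomes a double bond. N7-N4 is drawn double on both sides.

As drawn, from left to right, this step is a 1,3-dipolar cycloaddition of a diazo compound to an alkyne.

C3 carries one hydrogen and the dimethylamide group. N7 stands between C3 and the terminal nitrogen N4, and these three atoms make up the diazo unit, with a formal plus on N7 and a formal minus on N4. C1 carries the cyclopropyl group, and C2 is the terminal alkyne carbon with its hydrogen. C3 and N4 are the two ends of the diazo unit and C2 and C1 are the two alkyne carbons, so joining them closes a ring of five atoms: C3, N7, N4, C1 and C2. The dimethylamide group and the cyclopropyl group both stay outside this ring. In the product, C3 is a saturated ring carbon bonded to N7 and C2, and it keeps its hydrogen and the dimethylamide group. C2 keeps its hydrogen as well, and the product is drawn with no formal charge on any atom.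

What follows is electronic energy at B3LYP-D3(BJ)/def2-SVP in the gas phase, with each barrier counted from the complex of the two partners, wherever nothing else is named. By bond order is meant the Wiberg bond order in the IAO basis, by charge the IAO charge.

For the atom pairs that have to bond, C3 with C2 and N4 with C1, at 1% of the stretch of the path in which the bonds change, the electronic energy at B3LYP-D3(BJ)/def2-SVP in the gas phase is 11.2 kcal/mol above the complex of the two partners, with C3-C2 at 2.56 Å (bond order 0.06), N4-C1 at 2.64 Å (0.05).

Where does the transition state lie? The transition state lies at 31% of the stretch of the path in which the bonds change. There the reacting atoms form a ring of five atoms, and the carbonyl group on C3 is s-trans, with its oxygen on the side of its bond to C3 away from the double bond C3-N7.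

How high is that transition state? The calculation gives a 19.1 kcal/mol barrier above the complex of the two partners, in electronic energy at B3LYP-D3(BJ)/def2-SVP in the gas phase. Beside it stands a 21.8 kcal/mol barrier above the complex of the two partners, in electronic energy at ωB97M-V/def2-TZVP//B3LYP-D3(BJ)/def2-SVP in the gas phase.

How much of the change in bond order is made at the transition state? The two forming bonds have made 27% of their change in bond order at the transition state, on average: by that measure (under 40% early, over 60% late) it is early; where it lies on the way, in per cent of the stretch, is another measure. The path runs in one stage.

For the same atom pairs, C3 with C2 and N4 with C1, at 96% of the stretch of the path in which the bonds change, the electronic energy at B3LYP-D3(BJ)/def2-SVP in the gas phase is 32.5 kcal/mol below the complex of the two partners, with C3-C2 at 1.54 Å (bond order 1.00), N4-C1 at 1.60 Å (0.96).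

From the point at 96% of that stretch the energy has 12.5 kcal/mol yet to fall to the minimum at the product end of the path. The step shows a reaction energy that comes to -45.0 kcal/mol between the minima at the two ends of the path, in electronic energy at B3LYP-D3(BJ)/def2-SVP in the gas phase.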